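The step as drawn is `Br[C:9]([CH:2]=[CH2:7])=[CH2:1].Fc1cccc([CH:8]=[O:6])c1>>Fc1cccc([C@@H:8]2[CH2:1][C:9](Br)=[CH:2][CH2:7][O:6]2)c1`. On the left, C9 carries the bromine and stands between two carbons: C1, a methylene end, and C2, which bears one hydrogen and is joined to C7, the other methylene end. In the second molecule, C8 is the aldehyde carbon, double-bonded to O6 and attached to a benzene ring. That ring carries a fluorine, with one ring carbon between the fluorine-bearing carbon and the carbon that holds the aldehyde group.

The step drawn here, read from left to right, is a hetero-Diels-Alder reaction of a diene with a heterodienophile.

Which bonds have to change? C1-C8 forms, and C7-O6 forms. C1 and C7 are linked through C9 and C2, and C8 is linked to O6, so a six-membered ring closes in the product. C8-O6 drops to a single bond, and so do C1-C9 and C2-C7. C9-C2 rises to a double bond, and the bromine stays on C9.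

Where was the geometry found? The saddle point and the minima on both sides were optimised at B3LYP-D3(BJ)/def2-SVP, and every other level here is a single point on those geometries. At the saddle point the reacting atoms form a ring of six atoms, and the shape is exo.

Two questions remain open: how high is the barrier, and how far does its number differ from level to level? The level is B3LYP-D3(BJ)/def2-SVP in the gas phase, the energies are given in electronic energy and a barrier is counted from the separated molecules, unless something else is named.

What does a change of basis set alone do to the barrier? From B3LYP-D3(BJ)/def2-SVP to B3LYP-D3(BJ)/def2-TZVP//B3LYP-D3(BJ)/def2-SVP the barrier, counted from the separated molecules, rises by 3.3 kcal/mol; both barriers are in electronic energy in the gas phase.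

What does a change of functional do, with the basis set kept? From B3LYP-D3(BJ)/def2-SVP to PBE0-D3(BJ)/def2-SVP//B3LYP-D3(BJ)/def2-SVP the barrier, counted from the separated molecules, falls by 2.1 kcal/mol; both barriers are in electronic energy in the gas phase.

And what happens when functional and basis set both change? From B3LYP-D3(BJ)/def2-SVP to ωB97M-V/def2-TZVP//B3LYP-D3(BJ)/def2-SVP the barrier, counted from the separated molecules, rises by 5.2 kcal/mol; both barriers are in electronic energy in the gas phase.

With the shifts settled, what are the barriers themselves? Level after level on the same structures (the saddle point and the minima on both sides, from B3LYP-D3(BJ)/def2-SVP), the barrier in electronic energy above the separated molecules in the gas phase reads 20.4 kcal/mol at B3LYP-D3(BJ)/def2-SVP, 23.7 kcal/mol at B3LYP-D3(BJ)/def2-TZVP, 18.3 kcal/mol at PBE0-D3(BJ)/def2-SVP and 25.6 kcal/mol at ωB97M-V/def2-TZVP.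

What about the far end of the step, the product set against the two starting molecules? The geometry's own level assigns the step a -24.3 kcal/mol reaction energy at B3LYP-D3(BJ)/def2-SVP in the gas phase, in electronic energy, between the separate, relaxed molecules of the two sides. The single point with the new basis set brings a -18.0 kcal/mol reaction energy at B3LYP-D3(BJ)/def2-TZVP//B3LYP-D3(BJ)/def2-SVP in the gas phase, in electronic energy, between the separate, relaxed molecules of the two sides. Next comes a -33.3 kcal/mol reaction energy at PBE0-D3(BJ)/def2-SVP//B3LYP-D3(BJ)/def2-SVP in the gas phase, in electronic energy, between the separate, relaxed molecules of the two sides, and the remaining level gives a -26.0 kcal/mol reaction energy at ωB97M-V/def2-TZVP//B3LYP-D3(BJ)/def2-SVP in the gas phase, in electronic energy, between the separate, relaxed molecules of the two sides.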